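In `CC[C:3]#[N+:2][CH2-:5].C1CC1[CH:8]=[CH2:7]>>CC[C:3]1=[N:2][CH2:5][CH2:7][C@H:8]1C1CC1` an ethyl group sits on C3, the carbon of the ylide's triple bond. C5, at the other end of N2, is a bare methylene with the formal negative charge, and N2 carries the positive one. On the alkene a cyclopropyl ring sits on C8, and C7 is a plain methylene end. C3-C8 and C5-C7 are the new bonds, N2-C3 drops from a triple to a double bond, and C8-C7 drops to a single bond. The drawn product has a five-membered ring with one nitrogen in it and carries no formal charges. The step drawn here, read from left to right, is a 1,3-dipolar cycloaddition of a nitrile ylide to an alkene.

The saddle point and the minima on both sides were optimised at B3LYP-D3(BJ)/def2-SVP, and every other level here is a single point on those geometries. Open questions for later me: how high is the barrier at the geometry's own level, what does each other level give for it, what do the reaction energies read, and how far does each barrier lie from the geometry's own one? Here the level is B3LYP-D3(BJ)/def2-SVP in the gas phase, energies are told in electronic energy and a barrier is measured from the separated molecules, save where something else is named.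

For this step the calculation gives a 4.1 kcal/mol barrier at B3LYP-D3(BJ)/def2-SVP in the gas phase, in electronic energy, above the separated molecules. Keeping the basis set and changing the functional, the step comes out with a 10.9 kcal/mol barrier at B3LYP/def2-SVP//B3LYP-D3(BJ)/def2-SVP in the gas phase, in electronic energy, above the separated molecules. A change of basis set comes next, and there the step has a 3.0 kcal/mol barrier at B3LYP-D3(BJ)/6-31G(d)//B3LYP-D3(BJ)/def2-SVP in the gas phase, in electronic energy, above the separated molecules. The remaining level, with another functional and another basis set, brings a 6.2 kcal/mol barrier at M06-2X/6-311+G(d,p)//B3LYP-D3(BJ)/def2-SVP in the gas phase, in electronic energy, above the separated molecules.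

Now the two ends of the step. The geometry's own level has a -71.2 kcal/mol reaction energy at B3LYP-D3(BJ)/def2-SVP in the gas phase, in electronic energy, between the separate, relaxed molecules of the two sides. In the same order as before, the next entry is a -64.0 kcal/mol reaction energy at B3LYP/def2-SVP//B3LYP-D3(BJ)/def2-SVP in the gas phase, in electronic energy, between the separate, relaxed molecules of the two sides. After it comes a -74.3 kcal/mol reaction energy at B3LYP-D3(BJ)/6-31G(d)//B3LYP-D3(BJ)/def2-SVP in the gas phase, in electronic energy, between the separate, relaxed molecules of the two sides. The list closes with a -76.1 kcal/mol reaction energy at M06-2X/6-311+G(d,p)//B3LYP-D3(BJ)/def2-SVP in the gas phase, in electronic energy, between the separate, relaxed molecules of the two sides.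

Back to the barrier, each level set against the geometry's own, same order again. With the basis set kept, from B3LYP-D3(BJ)/def2-SVP to B3LYP/def2-SVP//B3LYP-D3(BJ)/def2-SVP the barrier, counted from the separated molecules, rises by 6.8 kcal/mol; both barriers are in electronic energy in the gas phase. For the change of basis set, from B3LYP-D3(BJ)/def2-SVP to B3LYP-D3(BJ)/6-31G(d)//B3LYP-D3(BJ)/def2-SVP the barrier, counted from the separated molecules, falls by 1.1 kcal/mol; both barriers are in electronic energy in the gas phase. And for the remaining level, from B3LYP-D3(BJ)/def2-SVP to M06-2X/6-311+G(d,p)//B3LYP-D3(BJ)/def2-SVP the barrier, counted from the separated molecules, rises by 2.1 kcal/mol; both barriers are in electronic energy in the gas phase.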